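Two molecules meet in this drawing, and the groups on their reacting atoms can be read straight off it: `CC(=O)[CH:6]=[N+:9]=[N-:7].C[C:2](C)=[CH:8]C(=O)C(F)(F)F>>CC(=O)[C@H:6]1[N:9]=[N:7][C:2](C)(C)[C@H:8]1C(=O)C(F)(F)F`. In the diazo compound C6 carries one hydrogen and an acetyl group, and it is doubly bonded to N9, which is doubly bonded to the terminal N7. N9 bears a formal positive charge and N7 a formal negative one. In the alkene C2 carries two methyl groups, and its double-bond partner C8 carries one hydrogen and a carbonyl group that ends in the trifluoromethyl group.

As drawn, from left to right, this step is a 1,3-dipolar cycloaddition of a diazo compound to an alkene.

Two bonds form, C6-C8 and N7-C2. C8-C2 drops to a single bond. C6-N9 drops to a single bond as well. N9-N7 is drawn double on both sides of the arrow. The drawn product holds a ring of five atoms, running C6, N9, N7, C2, C8, and neither nitrogen carries a formal charge there. C6 and C8 are ring neighbours, so the acetyl group and the carbonyl group with the trifluoromethyl group stand on adjacent ring atoms. C2 now carries N7 and C8 beside its two methyl groups. The hydrogens on C6 and C8 stay in place in the drawing, and both carbons are drawn as stereocentres.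

From here on the path itself is the subject, and two conventions apply. Unless something else is named, an energy here is an electronic energy at B3LYP-D3(BJ)/def2-SVP in the gas phase and a barrier is counted from the complex of the two partners. For the bonds, by bond order is meant the Wiberg bond order in the IAO basis, by charge the IAO charge.

How far apart do C6 and C8 stand, and N7 and C2, in the opening part of the path?

Once 4% of the stretch of the path in which the bonds change lies behind, the electronic energy at B3LYP-D3(BJ)/def2-SVP in the gas phase has come to 10.7 kcal/mol above the complex of the two partners; C6-C8 measures 2.71 Å (bond order 0.04), N7-C2 measures 2.47 Å (0.07).

Where does the transition state lie?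

The transition state lies at 47% of the stretch of the path in which the bonds change.

How high does it stand?

The calculation finds a 22.9 kcal/mol barrier at B3LYP-D3(BJ)/def2-SVP in the gas phase, in electronic energy, above the complex of the two partners. Beside it stands a 23.9 kcal/mol barrier at ωB97M-V/def2-TZVP//B3LYP-D3(BJ)/def2-SVP in the gas phase, in electronic energy, above the complex of the two partners.

How far have the bond changes come at that point?

Judged by how far the bond changes have come at the transition state, 40% on average (under 40% early, over 60% late), the transition state is central; the per cent of the stretch says where it lies on the way, which is another measure. The path has a single stage.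

What do C6-C8 and N7-C2 look like on the other side of the transition state, on the way to the ring?

Once 76% of the stretch of the path in which the bonds change lies behind, the electronic energy at B3LYP-D3(BJ)/def2-SVP in the gas phase has come to 12.0 kcal/mol above the complex of the two partners; C6-C8 measures 1.95 Å (bond order 0.69), N7-C2 measures 1.71 Å (0.78).

The point at 76% of that stretch is not the path's end: its energy stands 24.7 kcal/mol above the minimum at the product end of the path. The calculation gives a reaction energy of -12.7 kcal/mol at B3LYP-D3(BJ)/def2-SVP in the gas phase, in electronic energy, between the minima at the two ends of the path. On the same geometries the more reliable ωB97M-V/def2-TZVP gives this step a reaction energy of -23.3 kcal/mol.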